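Good morning, everyone; have your pencils ready. Here is the ethyl member as drawn, `CC(C)[C:3]#[N+:6][O-:2].CC[C:9](C)=[S:8]>>CC[C@:9]1(C)[O:2][N:6]=[C:3](C(C)C)[S:8]1`, and what you have to make in it are two bonds, C3-S8 and O2-C9. The drawing shows no bond that breaks: S8-C9 drops to a single bond, and C3-N6, drawn triple on the left, is drawn double on the right. What ring do you get? Follow the atoms round: C3, S8, C9, O2, N6, and back to C3. That makes five atoms, and they form the ring at the transition state and in the product.

All four members share one partner, `CC(C)[C:3]#[N+:6][O-:2]`, with the same group on C3 every time. What changes is the other partner, and there one thing alone: the group on C9, the carbon that takes up O2. Beside `CC[C:9](C)=[S:8]` put `COC[C:9](C)=[S:8]`, `C[C:9](=[S:8])C1CC1` and `C[C:9](=[S:8])c1ncco1`. Every one of them keeps a methyl group on C9, so the varied group stands directly on a reacting atom. Can you sort the four? In the ethyl and the methoxymethyl members a methylene carbon joins the group to C9, and the methoxymethyl member has an oxygen on that methylene carbon. In the cyclopropyl and the oxazol-2-yl members a ring carbon stands on C9. The cyclopropyl ring has three carbons; the oxazol-2-yl ring has five atoms, with nitrogen and oxygen both bonded to the attachment carbon.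

Two questions are open now. How high is the barrier for each member? And which other quantity changes along with it?

Before any energy, a word on what I mean: unless something else is named, an energy here is an electronic energy at ωB97M-V/def2-TZVP on geometries from B3LYP-D3(BJ)/def2-SVP in the gas phase and a barrier is counted from the separated molecules. Set the ethyl member beside the oxazol-2-yl member: the barrier in electronic energy above the separated molecules at ωB97M-V/def2-TZVP//B3LYP-D3(BJ)/def2-SVP in the gas phase for the ethyl member, 1.8 kcal/mol, is lower than that for the oxazol-2-yl member, 3.0 kcal/mol. Then take the remaining pair: the barrier in electronic energy above the separated molecules at ωB97M-V/def2-TZVP//B3LYP-D3(BJ)/def2-SVP in the gas phase for the methoxymethyl member, 2.1 kcal/mol, is lower than that for the cyclopropyl member, 3.6 kcal/mol. Where do these saddle points stand on the path? The transition state is early in all four members.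

Now the reaction energies. In rising order of the reaction energy in electronic energy between the separate, relaxed molecules of the two sides at ωB97M-V/def2-TZVP//B3LYP-D3(BJ)/def2-SVP in the gas phase: the methoxymethyl member, -49.2 kcal/mol, and the ethyl member, -48.8 kcal/mol, about the same; the cyclopropyl member, -45.1 kcal/mol, and the oxazol-2-yl member, -44.4 kcal/mol, about the same. Does the reaction energy go along with the barrier here? Among the four members, in every pair that differs in both, the lower barrier in electronic energy above the separated molecules at ωB97M-V/def2-TZVP//B3LYP-D3(BJ)/def2-SVP in the gas phase goes with the lower reaction energy between the separate, relaxed molecules of the two sides. Now look at the distance between C3 and S8: in rising order of the length of C3-S8 at the transition state: the oxazol-2-yl member, 2.36 Å; the cyclopropyl member, 2.45 Å; the methoxymethyl member, 2.49 Å, and the ethyl member, 2.50 Å, about the same. Does that distance go along with the barrier? Among the four members, in every pair that differs in both, the lower barrier in electronic energy above the separated molecules at ωB97M-V/def2-TZVP//B3LYP-D3(BJ)/def2-SVP in the gas phase goes with the longer C3-S8 distance at the transition state.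

Turn to the other new bond, O2-C9. The two groups joined through a methylene carbon have O2-C9 at 2.26 Å at the transition state of the ethyl member and O2-C9 at 2.28 Å at the transition state of the methoxymethyl member. The two ring groups have O2-C9 at 2.30 Å at the transition state of the cyclopropyl member and O2-C9 at 2.43 Å at the transition state of the oxazol-2-yl member.

How evenly do the two new bonds come on? To speak of that you need a scale: by bond order is meant the Wiberg bond order in the IAO basis, at B3LYP-D3(BJ)/def2-SVP. For the two groups on a methylene carbon, at the transition state of the ethyl member, O2-C9 and C3-S8 are about equally far along, and C3-S8 and O2-C9 are about equally far along at the transition state of the methoxymethyl member. Now the cyclopropyl member: C3-S8 and O2-C9 are about equally far along at the transition state of the cyclopropyl member. The calculation assigns each member a synchronicity, and you can read a synchronicity of 0.98 at the transition state of the ethyl member beside a synchronicity of 1.00 at the transition state of the methoxymethyl member. Then set a synchronicity of 0.94 at the transition state of the cyclopropyl member beside a synchronicity of 0.76 at the transition state of the oxazol-2-yl member.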